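`C/[C:8](C1CC1)=[S+:7]\[O-:2].FC(F)(F)[C:6]#[C:1]C(F)(F)F`

Both reactions use the same alkyne, `FC(F)(F)[C:6]#[C:1]C(F)(F)F`, with a trifluoromethyl group on C1 and another on C6. The other molecule keeps the same reacting core in both: C8 doubly bonded to S7, O2 on S7, and a methyl group on C8. Two bonds form, C8-C6 and O2-C1, and the atoms C8, S7, O2, C1 and C6 close a five-membered ring. C8-S7 drops to a single bond, and C6-C1 drops to a double bond.

The one change is the other group on C8: cyclopropyl in `C/[C:8](=[S+:7]\[O-:2])C1CC1`, cyanomethyl in `C/[C:8](CC#N)=[S+:7]\[O-:2]`. The cyclopropyl ring is bonded straight to C8 through one of its carbons, while in the cyanomethyl group a methylene stands between C8 and the cyano group. Either way, the varied group sits directly on an atom that gains a bond. What does the swap do to the barrier? What happens at the transition state in C8-C6, the new bond on the changed carbon? And what of the other new bond, O2-C1?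

The level is ωB97M-V/def2-TZVP//B3LYP-D3(BJ)/def2-SVP in the gas phase and the energies are given in electronic energy, unless something else is named; a barrier is counted from the separated molecules. For the barrier, from the cyanomethyl member to the cyclopropyl member the barrier in electronic energy above the separated molecules at ωB97M-V/def2-TZVP//B3LYP-D3(BJ)/def2-SVP in the gas phase goes down by 3.1 kcal/mol, from 16.9 kcal/mol to 13.8 kcal/mol.

Now the two transition states. Bond orders are Wiberg bond orders in the IAO basis, at B3LYP-D3(BJ)/def2-SVP. The transition state is early in both members. The bond on the changed carbon is the place to start: C8-C6 has made 21% of its change in bond order at the transition state of the cyclopropyl member, and C8-C6 has made 26% of its change in bond order at the transition state of the cyanomethyl member. Then O2-C1, and the mean over both new bonds: the two members are about the same in the mean share of their change in bond order that the two forming bonds have made and the share of its change in bond order that O2-C1 has made, all at the transition state.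

How evenly do the bonds change across the step? The synchronicity at the transition state of the cyanomethyl member, 0.91, is larger than that at the transition state of the cyclopropyl member, 0.76.

Where does the step end? In each reaction it ends at the five-membered ring, `C[C@@:8]1(C2CC2)[S:7][O:2][C:1](C(F)(F)F)=[C:6]1C(F)(F)F` and `C[C@@:8]1(CC#N)[S:7][O:2][C:1](C(F)(F)F)=[C:6]1C(F)(F)F`, with C8 as a ring carbon holding the methyl group and the varied group. For the two ends of the step, the reaction energy in electronic energy between the separate, relaxed molecules of the two sides at ωB97M-V/def2-TZVP//B3LYP-D3(BJ)/def2-SVP in the gas phase for the cyanomethyl member, -55.6 kcal/mol, and that for the cyclopropyl member, -55.6 kcal/mol, are about the same.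

The barriers at the level used for the geometries come last: the barrier in electronic energy above the separated molecules at B3LYP-D3(BJ)/def2-SVP in the gas phase for the cyclopropyl member, 3.4 kcal/mol, is lower than that for the cyanomethyl member, 6.8 kcal/mol.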